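In `C[CH:6]=[O:8].N[CH:4]=[CH2:9]>>C[CH:6]1[O:8][CH2:9][CH:4]1N`, a methyl group and a hydrogen sit on the carbonyl carbon C6 of acetaldehyde, `CC=O`, and an amino group and a hydrogen sit on C4 of vinylamine, `[CH2:9]=[CH:4]N`, whose other alkene carbon, C9, is a methylene end with two hydrogens. Sorted by what happens to the bonds, this step stands with steps that start from two molecules, from a public data set, recomputed alike, in which likewise a carbon-carbon bond forms, a carbon-oxygen bond forms, a carbon-carbon double bond becomes a single bond and a carbon-oxygen double bond becomes a single bond. The sorting looks at the changing bonds and at which of them share an atom, at nothing beyond in the molecules; the members hold up to 10 non-hydrogen atoms.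

The oxygen O8 bears nothing beyond its double bond to C6. The aldehyde brings its double bond between C6 and O8, the vinylamine its double bond between C4 and C9. C6-C4 forms, linking the carbonyl carbon to the carbon with the amino group. O8-C9 forms, linking the carbonyl oxygen to the methylene end. C4-C9 drops to a single bond, and C6-O8 drops to a single bond. At the saddle point, C6, O8, C9 and C4 make up a ring of four atoms. The product, `C[CH:6]1[O:8][CH2:9][CH:4]1N`, is an oxetane, a four-membered ring holding O8, in which C6 now bears the methyl group and a hydrogen, C4 the amino group and a hydrogen, and C9 two hydrogens.

The geometries come from B3LYP-D3(BJ)/def2-SVP; the barriers, electronic energies in the gas phase, count from the separated molecules. 69.5 kcal/mol at B3LYP/def2-SVP, 64.9 kcal/mol at B3LYP-D3(BJ)/def2-SVP: this step's barrier moves by -4.6 kcal/mol between the two. That move has a median of -5.7 kcal/mol in its class (193 steps computed alike) and runs from -7.1 kcal/mol to -4.8 kcal/mol in eight of ten: this step lies over the upper end of that span. The barrier at B3LYP/def2-SVP with the class's median added came within 1.4 kcal/mol of the barrier at B3LYP-D3(BJ)/def2-SVP in eight of ten or more of these steps: allow for as much on a next step of the class. This step itself: 69.5 kcal/mol at B3LYP/def2-SVP against 64.9 kcal/mol at B3LYP-D3(BJ)/def2-SVP, 4.6 kcal/mol apart; with the median added 63.8 kcal/mol, 1.1 kcal/mol apart: within the allowance; that allowance is the span's longer side from the median: a step can lie beyond the end nearer the median and within the allowance. This step is itself among the 193 steps counted.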